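Let us start with what is drawn. In `CC(=O)/[CH:2]=[N+:1](/C)[O-:5]` the carbon C2 carries an acetyl group and a hydrogen, the nitrogen N1 carries a methyl group and a formal positive charge, and O5 carries the formal negative charge. In `COC[C:3]#[CH:4]` the alkyne carbon C3 bears the methoxymethyl group, while C4 is the terminal carbon with only a hydrogen. The product `COC[C:3]1=[CH:4][C@@H:2](C(C)=O)[N:1](C)[O:5]1` is a ring of five atoms as drawn. To get there, C2-C4 forms and O5-C3 forms. Along the way C2-N1 drops to a single bond, and the triple bond between C4 and C3 ends as the double bond of the ring.

Now we ask how high the saddle point lies, and we notice at once that the question is incomplete. How high in which kind of energy? And how does the answer move as we go from one kind to the next? We fix a convention before writing anything on the board: what follows is electronic energy at ωB97M-V/def2-TZVP on geometries from B3LYP-D3(BJ)/def2-SVP in the gas phase wherever nothing else is named, with each barrier counted from the separated molecules.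

For the bare climb we then write a barrier of 9.7 kcal/mol in electronic energy above the separated molecules at ωB97M-V/def2-TZVP//B3LYP-D3(BJ)/def2-SVP in the gas phase. Next we bring in the vibrations at their ground level, and going from electronic energy to electronic energy with zero-point energy at B3LYP-D3(BJ)/def2-SVP in the gas phase moves the barrier, counted from the separated molecules, by 0.7 kcal/mol, which counts as about the same. The thermal terms come after that, and the board now shows a barrier of 10.0 kcal/mol in enthalpy above the separated molecules at ωB97M-V/def2-TZVP//B3LYP-D3(BJ)/def2-SVP in the gas phase.

What happens once two molecules becoming one is counted in free energy? Here going from electronic energy to free energy (harmonic, 1 atm) at B3LYP-D3(BJ)/def2-SVP in the gas phase raises the barrier, counted from the separated molecules, by 13.3 kcal/mol. The corresponding entry on the board is a barrier of 23.0 kcal/mol in free energy (harmonic, 1 atm) above the separated molecules at ωB97M-V/def2-TZVP//B3LYP-D3(BJ)/def2-SVP in the gas phase.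

What about the standard state? Keeping the harmonic treatment and changing only that, the calculation yields a barrier of 21.1 kcal/mol in free energy (harmonic, 1 M) above the separated molecules at ωB97M-V/def2-TZVP//B3LYP-D3(BJ)/def2-SVP in the gas phase.

There remains the question of the softest vibrations. In the treatment after Grimme, the entropy of each vibration is placed between that of a harmonic oscillator and that of a free rotor, leaning toward the rotor as the vibration gets softer, while zero-point energy and enthalpy are kept harmonic. With that treatment in place we obtain a barrier of 21.9 kcal/mol in free energy (low modes after Grimme, 1 M) above the separated molecules at ωB97M-V/def2-TZVP//B3LYP-D3(BJ)/def2-SVP in the gas phase. Returning to the other standard state, the same saddle point is quoted as a barrier of 23.7 kcal/mol in free energy (low modes after Grimme, 1 atm) above the separated molecules at ωB97M-V/def2-TZVP//B3LYP-D3(BJ)/def2-SVP in the gas phase.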